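Student: In `C/C(C1CCC1)=[C:1]1\[CH2:2][C:7](=O)[O:8]1>>CC(C1CCC1)=[C:1]=[O:8].O=[C:7]=[CH2:2]`, which bonds have to be made and broken, and what is each molecule on the two sides?

Tutor: Two bonds break, C2-C1 and C7-O8. On the product side, C2-C7 rises to a double bond and O8-C1 rises to a double bond; these two double bonds are what is new, and each joins a pair of atoms already bonded in the reactant. As drawn, from left to right, this step is a [2+2] cycloreversion of a 4-alkylidene beta-lactone to two ketenes.

The reactant, `C/C(=[C:1]1\[CH2:2][C:7](=O)[O:8]1)C1CCC1`, is a single molecule built on a four-membered lactone ring. That ring runs from C1 through C2 and C7 to O8 and back to C1. C7 is the carbonyl carbon of the lactone, O8 is the ring oxygen, and C2 is a methylene carbon. Outside the ring, C1 carries a double bond to a carbon that bears a methyl group and a cyclobutyl group.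

The product side holds two separate molecules. In `CC(=[C:1]=[O:8])C1CCC1`, the ketene that receives C1 and O8, C1 is the middle carbon of the chain and O8 is the terminal oxygen, with the methyl and cyclobutyl groups on the far carbon. In `[CH2:2]=[C:7]=O`, the unsubstituted ketene, C2 is the methylene end and C7 is the middle carbon, and C7 keeps the carbonyl oxygen of the lactone.

In this class one molecule becomes two; the geometries, the harmonic frequencies and the energies all come from one level, B3LYP-D3(BJ)/def2-SVP in the gas phase; both reaction energies are taken between the separate, relaxed molecules of the two sides, the reactant side's energy being taken off the product side's. This step has an electronic reaction energy of 30.4 kcal/mol; with zero-point energy it stands at 25.5 kcal/mol: a correction of -4.9 kcal/mol. The correction is a change in zero-point energy, the energy that every vibration keeps even at absolute zero: where one molecule splits, some of its vibrations turn into translation and rotation of the two parts, which takes from the product side's zero-point energy. For the 8,144 computed steps of whatever class in which one molecule becomes two, the largest with 24 non-hydrogen atoms, the middle one of the corrections is -3.8 kcal/mol; four in five stay between -5.0 kcal/mol and -2.4 kcal/mol; where no class is known, take 3.8 kcal/mol off the electronic reaction energy and keep a margin of 1.4 kcal/mol. Counting this class alone, 54 steps give a median correction of -4.9 kcal/mol, four in five between -5.3 kcal/mol and -4.5 kcal/mol; this step's own correction lies inside that range. Knowing the class sharpens the estimate: take 4.9 kcal/mol off the electronic reaction energy of a further step to reach the one with zero-point energy, margin 0.4 kcal/mol, that range's farthest reach from its median; both margins are on the correction between the two kinds of energy, neither on the level's own error. For this step the count of molecules alone leads to 26.6 kcal/mol, the calculation to 25.5 kcal/mol: a gap of 1.1 kcal/mol, inside the count's margin of 1.4 kcal/mol. The class's rule on this step: 30.4 kcal/mol less 4.9 kcal/mol gives 25.5 kcal/mol, which is the computed value to the tenth; on this step the class's rule is the closer of the two.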